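`[H]/N=[C:2](\N)[N:7](O)[C:5](=C)[NH2:4]`

Which bonds have to be made and broken, among C2-N4, N7-C2 and C5-N4, and which bond changes its order, in `[H]/N=[C:2](\N)[N:7](O)[C:5](=C)[NH2:4]>>N=[C:2](N)[NH2:4].C=[C:5]=[N:7]O`? The steps of one class all share one pattern of changing bonds between the same elements; in this step a carbon-nitrogen bond forms, two carbon-nitrogen bonds break and a carbon-nitrogen single bond becomes a double bond; the members are steps that start from one molecule, taken from a public data set and computed anew. The class takes in which changing bonds share an atom and leaves out all else in a structure; in size the members go up to 10 non-hydrogen atoms.

The reactant `[H]/N=[C:2](\N)[N:7](O)[C:5](=C)[NH2:4]` is a single open-chain molecule, and no atom in it carries a formal charge as drawn. N7 stands at its centre: it carries a hydroxy group and links C2 to C5, two carbons with no direct bond between them. C2 also bears an amino group and a doubly bonded imine nitrogen with its hydrogen. C5 also bears a methylene end, joined by a double bond, and the amino nitrogen N4, which has two hydrogens. The answer to the question is that C2-N4 forms, N7-C2 breaks and C5-N4 breaks, while N7-C5 rises to a double bond. At the saddle point the reacting atoms C2, N4, C5 and N7 form a ring of four atoms. One molecule gives two: guanidine, `N=[C:2](N)[NH2:4]`, whose C2 now bears three nitrogens, and `C=[C:5]=[N:7]O`, whose C5 now bears two double bonds, one to the methylene end and one to N7.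

One level throughout, B3LYP-D3(BJ)/def2-SVP, gas phase, geometries and harmonic frequencies included; in this class one molecule passes through the saddle point; each barrier is taken from the minimum at the reactant end of the path. Vibrations keep half a quantum each even at absolute zero: the zero-point energy; its change on the way to the saddle point goes into the barrier. With zero-point energy the barrier of this step reads 68.4 kcal/mol, in electronic energy 69.7 kcal/mol: they differ by the correction, -1.3 kcal/mol. The class is counted over 156 steps: their median correction is -2.5 kcal/mol, and four in five of them fall between -3.6 kcal/mol and -1.6 kcal/mol; the step told here lies over that range. On a further step of the class take 2.5 kcal/mol off the electronic barrier and keep a margin of 1.1 kcal/mol: that held in at least four of five counted steps. Tried on this step: 69.7 kcal/mol with 2.5 kcal/mol taken off comes to 67.2 kcal/mol; the calculation gives 68.4 kcal/mol: 1.2 kcal/mol off, outside the margin.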